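Look at the board with me: `[CH:2](COc1c(OC)cc(cc1)-n1cnn2c(cc(-c3ccc(cc3)Cl)c2)c1=O)O.C(=O)(OC)[CH:1]=[CH2:4]>>[C@@H:2](COc1ccc(cc1OC)-n1cnn2cc(-c3ccc(cc3)Cl)cc2c1=O)([CH2:4][CH:1]C(=O)OC)O`. On the left, C2 is the radical carbon of the substrate. It carries a hydroxyl group, one hydrogen and a methylene group that links through oxygen to the aryl ring. In the methyl acrylate, C4 is the methylene end of the alkene and C1 carries the ester group. As drawn, the step is an addition of a carbon radical to an alkene with an acceptor group.

Which bonds change? C2-C4 forms, and C4-C1 drops to a single bond. As drawn, no bond breaks. And where is the radical on the right? It sits on C1, next to the ester group.

That leaves you with some open questions. How far apart are C2 and C4 at the transition state? What has happened to C4-C1 there? How high is the barrier, and where does the step finish?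

Take the geometry now. The optimised structure has C2-C4 of length 2.27 Å at the saddle point, beside C4-C1 at 1.36 Å at the saddle point. How does that second distance compare with the two minima? You can set it beside C4-C1 measuring 1.33 Å at the path's start and a C4-C1 distance of 1.49 Å at the end of the path. The new bond itself shows C2-C4 measuring 1.55 Å at the product end.

Now for the energies. For everything that comes here, the zero is the complex of the two partners, in gas-phase electronic energy. Both energies and geometries were taken from OrbMol v2, a neural network potential. So how high is the climb? The computation gives a barrier that comes to 5.7 kcal/mol. And where does the step finish? For the step as a whole you have a -20.2 kcal/mol reaction energy between the two end minima. The barrier is counted from a single conformer and arrangement of the partners, and a lower one is not ruled out. The potential was trained to match ωB97M-V/def2-TZVPD.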